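Student: How would I work out what the saddle point of this hydrogen shuffle looks like, and how high it stands?

Here is the problem as it is set. Consider the reaction `[H]/[N:3]=[N:6]\C(C)C[CH:1](C)[OH:9]>>CC(C[C:1](C)=[O:9])[NH:6][NH2:3]`, in which one molecule gives one molecule. Unless something else is named, an energy here is an electronic energy at B3LYP-D3/TZVP in the gas phase, and a barrier is counted from the reactant as the data set optimised it on its own. The energies are the RGD1 data set's own, at B3LYP-D3/TZVP; the set assigned the saddle point to this reaction with a trained classifier and reports no path followed from it at a DFT level; bond orders and charges are ours, at B3LYP-D3(BJ)/def2-SVP on the data set's geometries. Wanted are the barrier and the lengths of the four bonds to the two moving hydrogens at the transition state.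

Begin with the drawn structures. The reactant `[H]/[N:3]=[N:6]\C(C)C[CH:1](C)[OH:9]` holds a carbinol carbon, C1, which bears a methyl group, the hydrogen H1 and the hydroxyl oxygen O9 with its hydrogen H9. A methylene group and a methyl-bearing carbon join C1 to N6, and N6 is doubly bonded to N3. In the product `C[C:1](=[O:9])CC(C)[NH:6][NH2:3]` both hydrogens sit on nitrogen. C1-H1 breaks and O9-H9 breaks. N6-H1 forms and N3-H9 forms. C1-O9 rises to a double bond, and N6-N3 drops to a single bond. The six reacting atoms C1, H1, N6, N3, H9 and O9 form one ring at the saddle point.

Next comes the question of how high the barrier stands. The forecaster reasoned that trading the nitrogen-nitrogen double bond for two bonds from nitrogen to hydrogen and a carbonyl group should put the product well below the reactant. It reasoned that this should keep the barrier moderate. It thought that pulling a hydride-like hydrogen off carbon inside a ring would keep the barrier above that of a plain proton shift. For this step the calculation gives a barrier of 55.1 kcal/mol in electronic energy at B3LYP-D3/TZVP in the gas phase (above the reactant as the data set optimised it on its own). On the barrier: the blind forecast of 30.0 kcal/mol for the barrier in electronic energy at B3LYP-D3/TZVP in the gas phase (above the reactant as the data set optimised it on its own) lies 25.1 kcal/mol under the calculated value. Between the two sides the calculation gives a reaction energy in electronic energy at B3LYP-D3/TZVP in the gas phase (between the molecules of the two sides, each as the data set optimised it on its own) that comes to -10.2 kcal/mol. For the way back it gives a 65.3 kcal/mol reverse barrier in electronic energy at B3LYP-D3/TZVP in the gas phase (above the product as the data set optimised it on its own).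

Now the geometry. The forecaster thought the move of the hydroxyl proton to N3 to be the easier event, so it expected the bond from oxygen to that hydrogen to be stretched only a little. The forecaster judged the loss of the carbinol hydrogen to be the harder event, and it expected that bond to be the more stretched of the two. At the saddle point the calculation gives C1-H1 measuring 1.46 Å at the transition state and O9-H9 measuring 1.10 Å. On the bond from carbon: the forecast of 1.32 Å for C1-H1 is 0.14 Å shorter than the calculated value and counts as a hit. On the bond from oxygen: the forecast of 1.20 Å for O9-H9 is 0.10 Å longer than the calculated value and counts as a hit. On the nitrogen side, N3-H9 at the transition state, 1.48 Å, is longer than N6-H1, 1.18 Å.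

How far has each bond changed in this one picture? A word on the measures: charges are IAO charges and bond orders are Wiberg bond orders in the IAO basis, at B3LYP-D3(BJ)/def2-SVP on the data set's geometries. For the hydrogen leaving carbon, C1-H1 stands at 66% of its change in bond order at the transition state, and N6-H1 stands at 64% of its change in bond order. For the hydroxyl hydrogen, O9-H9 stands at 31% of its change in bond order, and N3-H9 stands at 32% of its change in bond order. Comparing the two breaking bonds, at the transition state, O9-H9 is less advanced than C1-H1. The two bonds of the skeleton show a C1-O9 bond order of 1.21 at the transition state and an N6-N3 bond order of 1.36. Over all four, the four forming and breaking bonds have made 48% of their change in bond order on average, and this is a central transition state. The calculation also gives a synchronicity of 0.77 at the transition state.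

Answer: a barrier of 55.1 kcal/mol in electronic energy at B3LYP-D3/TZVP in the gas phase (above the reactant as the data set optimised it on its own); N6-H1 at 1.18 Å and N3-H9 at 1.48 Å and C1-H1 at 1.46 Å and O9-H9 at 1.10 Å at the transition state.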